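Look first at the groups around the reacting atoms in `N#Cc1cccc([N+:11]#[C-:10])c1.C[c:7]1[n:2][n:9][c:8](C)[n:5][n:1]1>>C[C@@:7]12/[C:10](=[N:11]\c3cccc(C#N)c3)[C@@:8](C)([N:9]=[N:2]1)[N:5]=[N:1]2`. C7 carries a methyl group and sits between N1 and N2. C8 carries the other methyl group and sits between N5 and N9, across the ring from C7. C10, the end carbon of the isocyanide, has N11 as its one neighbour, and N11 bears an aryl ring with a cyano group in the meta position.

As drawn, from left to right, this step is a [4+1] cycloaddition of an isocyanide to a 1,2,4,5-tetrazine.

What must change? C10-C7 and C10-C8 form, so C10 ends up bonded to both ring carbons. N1-N5 and N9-N2 each rises to a double bond, and C10 ends with a double bond to N11.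

What could be said of the climb from the drawing alone? The forecaster reasoned that the electron-poor tetrazine should be a good acceptor for C10. It reasoned that the two methyl groups should raise the barrier slightly. The forecaster argued that the cyano group would make C10 a weaker donor and raise the barrier somewhat further. On the energy of the whole step, the forecaster thought that the two new carbon-carbon bonds would count strongly in favour. It expected a price for losing the ring's stabilisation and for building the bicyclic skeleton. The forecaster concluded that the balance should be clearly downhill.

How high is the climb, then, and counted in what? Energies are given in electronic energy at ωB97M-V/def2-TZVP//B3LYP-D3(BJ)/def2-SVP in the gas phase, unless something else is named, and a barrier is counted from the separated molecules. The first answer is a barrier of 18.3 kcal/mol in electronic energy above the separated molecules at ωB97M-V/def2-TZVP//B3LYP-D3(BJ)/def2-SVP in the gas phase. The blind forecast of 23.0 kcal/mol for the barrier in electronic energy above the separated molecules at ωB97M-V/def2-TZVP//B3LYP-D3(BJ)/def2-SVP in the gas phase was 4.7 kcal/mol too high.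

What stands beside that number once vibrations enter the count? With zero-point energy comes a barrier of 19.0 kcal/mol in electronic energy with zero-point energy above the separated molecules at ωB97M-V/def2-TZVP//B3LYP-D3(BJ)/def2-SVP in the gas phase. Enthalpy gives a barrier of 18.7 kcal/mol in enthalpy above the separated molecules at ωB97M-V/def2-TZVP//B3LYP-D3(BJ)/def2-SVP in the gas phase.

The free energy of activation is the difference in Gibbs free energy between the saddle point and the starting state, the quantity that enters the rate of a step.

Here the calculation arrives at a barrier of 30.6 kcal/mol in free energy (harmonic, 1 atm) above the separated molecules at ωB97M-V/def2-TZVP//B3LYP-D3(BJ)/def2-SVP in the gas phase. Going from electronic energy to free energy (harmonic, 1 atm) at B3LYP-D3(BJ)/def2-SVP in the gas phase raises the barrier, counted from the separated molecules, by 12.3 kcal/mol. The treatment of the low modes brings a barrier of 32.3 kcal/mol in free energy (low modes after Grimme, 1 atm) above the separated molecules at ωB97M-V/def2-TZVP//B3LYP-D3(BJ)/def2-SVP in the gas phase. Does the standard state matter as well? The harmonic treatment then yields a barrier of 28.8 kcal/mol in free energy (harmonic, 1 M) above the separated molecules at ωB97M-V/def2-TZVP//B3LYP-D3(BJ)/def2-SVP in the gas phase. With the low-mode treatment the same change yields a barrier of 30.4 kcal/mol in free energy (low modes after Grimme, 1 M) above the separated molecules at ωB97M-V/def2-TZVP//B3LYP-D3(BJ)/def2-SVP in the gas phase.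

And what if the count begins at the minimum at the reactant end of the path? That zero gives a barrier of 24.2 kcal/mol in electronic energy above the complex of the two partners at ωB97M-V/def2-TZVP//B3LYP-D3(BJ)/def2-SVP in the gas phase. In free energy it gives a barrier of 25.8 kcal/mol in free energy (harmonic, 1 atm) above the complex of the two partners at ωB97M-V/def2-TZVP//B3LYP-D3(BJ)/def2-SVP in the gas phase. Counted from the complex of the two partners the barrier in electronic energy at B3LYP-D3(BJ)/def2-SVP in the gas phase is 8.4 kcal/mol higher than counted from the separated molecules. The depth of the complex is no sharp number here: in a double-zeta basis close partners borrow each other's basis functions, and that lowers both the complex and the transition state by a few kcal/mol against the separated molecules.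

Where does the step lead? The path ends at a reaction energy of -4.2 kcal/mol in electronic energy between the minima at the two ends of the path at ωB97M-V/def2-TZVP//B3LYP-D3(BJ)/def2-SVP in the gas phase. The geometry level shows a reaction energy of 0.0 kcal/mol in electronic energy between the minima at the two ends of the path at B3LYP-D3(BJ)/def2-SVP in the gas phase. The separated sides show a reaction energy of -10.1 kcal/mol in electronic energy between the separate, relaxed molecules of the two sides at ωB97M-V/def2-TZVP//B3LYP-D3(BJ)/def2-SVP in the gas phase. The blind forecast of -24.0 kcal/mol for the reaction energy in electronic energy between the separate, relaxed molecules of the two sides at ωB97M-V/def2-TZVP//B3LYP-D3(BJ)/def2-SVP in the gas phase was 13.9 kcal/mol too low.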